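The bonds to be made and broken can be read off the drawing: `[OH:2][CH3:9].C[C:5](C(N)O)=[O:4]>>[O:2]=[CH2:9].C[CH:5](C(N)O)[OH:4]`. This step is classed by the bonds that change in it: a carbon-hydrogen bond forms, a hydrogen-oxygen bond forms, a carbon-hydrogen bond breaks, a hydrogen-oxygen bond breaks, a carbon-oxygen single bond becomes a double bond and a carbon-oxygen double bond becomes a single bond; the other members are steps that start from two molecules, taken from a public data set and computed anew, that share this pattern. The class takes in which changing bonds share an atom and leaves out all else in a structure; in size the members go up to 9 non-hydrogen atoms.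

Two bonds have to be made, C5-H9 and O4-H2, and two have to be broken, C9-H9 and O2-H2. The molecule that gives up H9 and H2 is methanol, `[CH3:9][OH:2]`: C9 carries H9 and two further hydrogens, and O2 carries H2. The molecule that takes them up is a ketone, `C[C:5](=[O:4])C(N)O`. Its carbonyl carbon C5 bears a methyl group on one side; on the other side it bears a carbon that carries an amino group and a hydroxyl group. In the same step C9-O2 rises to a double bond and C5-O4 drops to a single bond. At the saddle point the reacting atoms form a ring of six atoms: C5, H9, C9, O2, H2 and O4. The new molecules are formaldehyde, `[CH2:9]=[O:2]`, with C9 now carrying two hydrogens and a double bond to O2, and a secondary alcohol, `C[CH:5]([OH:4])C(N)O`, with C5 now bearing the former H9 and O4 now bearing the former H2.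

Barriers from the separated molecules, in electronic energy, in the gas phase, on geometries optimised at B3LYP-D3(BJ)/def2-SVP. This step's barrier is 29.8 kcal/mol at B3LYP-D3(BJ)/def2-SVP and 38.0 kcal/mol at ωB97M-V/def2-TZVP: it moves by +8.2 kcal/mol. The class's own record, 30 steps computed alike: a median move of +9.1 kcal/mol, eight of ten from +8.1 kcal/mol to +10.1 kcal/mol: this step lies inside that span. A next step of this class computed alike: its barrier at B3LYP-D3(BJ)/def2-SVP plus the class's median, give or take 1.0 kcal/mol, is what to expect at ωB97M-V/def2-TZVP: it held in eight of ten or more of these steps. With nothing added this step's barriers at B3LYP-D3(BJ)/def2-SVP and at ωB97M-V/def2-TZVP lie 8.2 kcal/mol apart; the sum with the median, 38.9 kcal/mol, is 0.9 kcal/mol off, within the allowance. This step is one of the 30 steps counted.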